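Going by the labels in `C=C/[CH:6]=[N+:4](/C)[CH2-:9].N#CC[CH:5]=[CH2:1]>>C=C[C@H:6]1[N:4](C)[CH2:9][CH2:1][C@@H:5]1CC#N`, C6-C5 is a new bond, C9-C1 is a new bond, C6-N4 drops to a single bond and C5-C1 drops to a single bond. The step drawn here, read from left to right, is a 1,3-dipolar cycloaddition of an azomethine ylide to an alkene. Two molecules stand on the left. The ylide `C=C/[CH:6]=[N+:4](/C)[CH2-:9]` has a formal positive charge on N4 and a formal negative charge on C9. The alkene `N#CC[CH:5]=[CH2:1]` is a terminal one, with C1 as its methylene end and C5 as its inner carbon. One neutral molecule stands on the right, `C=C[C@H:6]1[N:4](C)[CH2:9][CH2:1][C@@H:5]1CC#N`, and both formal charges of the ylide are gone from it. It is a saturated five-membered ring with one nitrogen, running N4, C9, C1, C5, C6 and back to N4. A vinyl group sits on C6, a methyl group on N4 and a cyanomethyl group on C5, while C1 and C9 carry hydrogens alone. The pairing of the ends joins the two substituted carbons, C6 and C5, to each other, and it joins the two methylene carbons, C9 and C1, to each other. C6 and C5 are both stereocentres in the product as drawn. The transition state of this step is the endo one, with the cyanomethyl group as the reference group. The class is one in which two molecules become one; everything here is at B3LYP-D3(BJ)/def2-SVP in the gas phase, the geometries and harmonic frequencies too; for both reaction energies the reactant side's energy is taken off the product side's: a difference between the separate, relaxed molecules of the two sides; each species counts as an ideal gas at 1 atm, 298.15 K. In electronic energy the reaction energy is -63.2 kcal/mol, in free energy -44.4 kcal/mol: this step's correction comes to +18.8 kcal/mol. By itself the entropy term is +14.6 kcal/mol: of two molecules' translation and rotation only one molecule's is left in the product; zero-point energy and thermal enthalpy make up the other +4.2 kcal/mol of the correction. For the 22,021 computed steps of whatever class in which two molecules become one, the largest with 28 non-hydrogen atoms, the corrections have their median at +18.1 kcal/mol; +16.1 kcal/mol to +19.7 kcal/mol holds four in five; a step of an unknown class can go by this: add 18.1 kcal/mol to its electronic reaction energy, give or take 2.0 kcal/mol. The margin is too narrow for some kinds of joining, though, whose correction is only about 15 kcal/mol. For the 449 steps counted in this class alone the correction has a median of +18.7 kcal/mol and spans +17.6 kcal/mol to +19.7 kcal/mol in four cases of five; this step lies inside that range. On a further step of the class the estimate of the reaction energy in free energy is its electronic reaction energy plus 18.7 kcal/mol, give or take 1.1 kcal/mol, as far as that range reaches from the median; it is the correction's spread that the margin measures: how accurate the reaction energy is at this level is another matter. The coarser rule, worked on this step, gives -45.1 kcal/mol where the calculation has -44.4 kcal/mol: 0.7 kcal/mol apart, inside the coarser rule's margin of 2.0 kcal/mol. Worked with the class's median, -63.2 kcal/mol plus 18.7 kcal/mol comes to -44.5 kcal/mol, 0.1 kcal/mol from the computed -44.4 kcal/mol, inside the class's margin of 1.1 kcal/mol; the nearer estimate is the class's. B3LYP-D3(BJ)/def2-SVP puts this step's electronic reaction energy too high: on the same geometries ωB97M-V/def2-TZVP gives -71.1 kcal/mol.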